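In `N#CC[N:6]=[N+:3]=[N-:8].C[Si](C)(C)[C:9]#[CH:2]>>C[Si](C)(C)[c:9]1[n:6](CC#N)[n:3][n:8][cH:2]1`, the azide nitrogen N6 bears a cyanomethyl group, in which a methylene carbon stands between N6 and the cyano group. N3 is the central nitrogen of the azide chain, drawn with a formal positive charge, and N8 is its terminal nitrogen, drawn with a formal negative charge and bearing no substituent. The alkyne carries a trimethylsilyl group on C9 and a hydrogen on C2, so its two carbons differ as well. The ends of the azide chain can therefore meet the alkyne carbons in two ways, and the drawn product shows one of them: N6 is joined to C9, and N8 is joined to C2. The product is a five-membered ring made of three nitrogens and two carbons. Every atom of both reactants is present in it. The cyanomethyl group stays on N6, the trimethylsilyl group stays on C9 and the hydrogen stays on C2, and the two substituents now stand on adjacent ring atoms. The cyano group is a spectator as drawn, since no bond at it changes. N3 remains bonded to both of its nitrogen neighbours and ends up as a ring atom. The two new bonds are N6-C9 and N8-C2, and both form in the same step, so the reaction as drawn has no intermediate between the reactants and the product. C9-C2, a triple bond in the alkyne, becomes a ring bond, and N3-N8, part of the azide chain, becomes a ring bond too. How high is the barrier of this step? Energies are electronic, at B3LYP-D3(BJ)/def2-SVP; the barrier is counted from the complex of the two partners; each number in a solvent rests on single points at the gas-phase geometries and is set against the gas phase; 0.5 kcal/mol or less counts as about the same. For this step the calculation gives a barrier of 16.2 kcal/mol in the gas phase. In acetonitrile the conductor-like model raises the barrier by 1.2 kcal/mol and SMD raises it by 0.7 kcal/mol. In toluene the conductor-like model raises the barrier by 0.7 kcal/mol and SMD leaves it unchanged to the tenth of a kcal/mol: the second counts as about the same as in the gas phase. In the conductor-like model the barrier comes out about the same in acetonitrile and in toluene: 0.5 kcal/mol apart. Charges are IAO charges. The labelled atoms are the azide nitrogens N6, N3 and N8 and the alkyne carbons C9 and C2: N6-C9 and N8-C2 form, while the order of N3-N8 and of C9-C2 goes down. At the transition state the labelled atoms bear 0.29 e less charge, signs aside, than at the reactant end of the path. Of every 100 steps computed alike whose labelled atoms bear over 0.10 e less charge, signs aside, at the transition state, acetonitrile in the conductor-like model lowers the barrier in 31, leaves it about the same in 36 and raises it in 33: this step is one of the 33 with the higher barrier; in SMD acetonitrile raises this step's barrier.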